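`FC(F)(F)/[CH:4]=[CH:1]/[CH:8]=[CH2:7].c1cncc(C[CH:5]=[O:6])c1`

Start with what hangs on the atoms that react. The aldehyde `[O:6]=[CH:5]Cc1cccnc1` is the same in all five members: its carbonyl carbon C5 carries a hydrogen, the oxygen O6 and a methylene arm running to a pyridine ring. The other partner is a butadiene with a plain methylene end, C7, and a far end, C4, which bears the group that changes. The trifluoromethyl member, as drawn, is `FC(F)(F)/[CH:4]=[CH:1]/[CH:8]=[CH2:7].c1cncc(C[CH:5]=[O:6])c1>>FC(F)(F)[C@H:4]1[CH:1]=[CH:8][CH2:7][C@@H:5](Cc2cccnc2)[O:6]1`.

In every member C7-C5 forms and C4-O6 forms, and the product is a six-membered ring containing O6. C5-O6, C7-C8 and C1-C4 drop to single bonds, and C8-C1 rises to a double bond. The group on C4 sits directly on an atom that takes up one of the new bonds, and in the product it stays on the ring carbon next to O6.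

The members fall into a few groups as drawn. Trifluoromethyl and methyl attach to C4 through carbon, and bromo attaches through a halogen. The hydrogen member, `C=CC=C`, has no group there at all. The nitro diene, `C=C/C=C/[N+](=O)[O-]`, attaches through a nitrogen with a formal plus charge, and one of its oxygens has a formal minus charge.

The forecaster reasoned that the diene would be the electron-rich partner and the carbonyl the electron-poor one. The forecaster pictured C7-C5 forming ahead of C4-O6 and cationic character gathering at C4. A group on C4 that gives electrons should help, and one that pulls electrons away should hurt. Methyl should therefore give the lowest barrier, with hydrogen next as the plain reference. Bromo should give a little and pull a little, and its size should get in the way at the new carbon-oxygen bond; that should put it a little above hydrogen. Trifluoromethyl should pull hard and sit clearly higher. The nitro group should pull hardest of all and give the highest barrier.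

Now for energies: the level is ωB97M-V/def2-TZVP//B3LYP-D3(BJ)/def2-SVP in the gas phase, the energies are given in electronic energy and a barrier is counted from the separated molecules, unless something else is named. As to the barriers, the blind forecast that the barriers would rise in the order the methyl member, the hydrogen member, the bromo member, the trifluoromethyl member and the nitro member does not hold: in rising order of the barrier in electronic energy above the separated molecules at ωB97M-V/def2-TZVP//B3LYP-D3(BJ)/def2-SVP in the gas phase: the methyl member, 19.8 kcal/mol; the bromo member, 22.0 kcal/mol; the hydrogen member, 24.1 kcal/mol, and the trifluoromethyl member, 24.4 kcal/mol, about the same; the nitro member, 26.3 kcal/mol. Across the series the calculation gives a range of 6.5 kcal/mol between the lowest and the highest value of the barrier in electronic energy above the separated molecules at ωB97M-V/def2-TZVP//B3LYP-D3(BJ)/def2-SVP in the gas phase in the series.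

What do the new bonds look like at the transition state? Starting with the bond to oxygen, in rising order of the length of C4-O6 at the transition state: the nitro member, 1.99 Å; the hydrogen member, 2.03 Å, and the trifluoromethyl member, 2.05 Å, about the same; the methyl member, 2.13 Å, and the bromo member, 2.16 Å, about the same. Does this distance go along with the barrier here?

Among the five members, in every pair that differs in both, the lower barrier in electronic energy above the separated molecules at ωB97M-V/def2-TZVP//B3LYP-D3(BJ)/def2-SVP in the gas phase goes with the longer C4-O6 distance at the transition state; in one further pair the barrier differs though that distance does not.

The other new bond, C7-C5, comes next. The optimised structures have a C7-C5 distance of 2.00 Å at the transition state of the trifluoromethyl member, a C7-C5 distance of 1.97 Å at the transition state of the methyl member and a C7-C5 distance of 1.92 Å at the transition state of the bromo member. The remaining two members have a C7-C5 distance of 2.04 Å at the transition state of the hydrogen member and a C7-C5 distance of 2.01 Å at the transition state of the nitro member. Does this distance go along with the barrier here?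

Among the five members, in five of the six pairs that differ in both, the lower barrier in electronic energy above the separated molecules at ωB97M-V/def2-TZVP//B3LYP-D3(BJ)/def2-SVP in the gas phase goes with the shorter C7-C5 distance at the transition state, in the other one with the longer; in three further pairs the barrier differs though that distance does not.

Now the progress of each new bond, member by member. For this, by bond order is meant the Wiberg bond order in the IAO basis, at B3LYP-D3(BJ)/def2-SVP. Take the bromo diene, `[CH2:7]=[CH:8]/[CH:1]=[CH:4]/Br`: C7-C5 has covered 54% of the way to its product bond order at the transition state of the bromo member, and C4-O6 has covered 25% of the way to its product bond order. C7-C5 is further along than C4-O6 at the transition state of the bromo member, and the transition state of the bromo member is early. Turning to the methyl diene, `[CH2:7]=[CH:8]/[CH:1]=[CH:4]/C`, C7-C5 has covered 52% of the way to its product bond order at the transition state of the methyl member, and C4-O6 has covered 31% of the way to its product bond order. At the transition state of the methyl member, C7-C5 is further along than C4-O6, and the transition state of the methyl member is central. The nitro diene gives a third case: C7-C5 has covered 49% of the way to its product bond order at the transition state of the nitro member, and C4-O6 has covered 36% of the way to its product bond order. The transition state of the nitro member is central.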